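`Cl[C:7]#[N+:8][N-:5]c1ccccc1.FC(F)(F)OC[C:3]#[CH:4]>>FC(F)(F)OC[c:3]1[c:7](Cl)[n:8][n:5](-c2ccccc2)[cH:4]1`

`Cl[C:7]#[N+:8][N-:5]c1ccccc1.FC(F)(F)C[C:3]#[CH:4]>>FC(F)(F)C[c:3]1[c:7](Cl)[n:8][n:5](-c2ccccc2)[cH:4]1`

The two reactions drawn here belong to one class: read from left to right, each is a 1,3-dipolar cycloaddition of a nitrile imine to an alkyne.

Both the trifluoromethoxy member and the trifluoromethyl member start from the same nitrile imine, a chain of three atoms in which C7 carries a chlorine atom and a triple bond to N8, and N8, formally positive, is bonded to N5, formally negative, which carries a phenyl group. The partner in each reaction is a terminal alkyne with the triple bond C3-C4: C4 carries a hydrogen atom, and C3 carries a methylene carbon. Two bonds form, C7-C3 and N5-C4, and they join the ends of the nitrile imine to the two alkyne carbons. A ring of five atoms closes: C3, C7, N8, N5 and C4. As drawn, no bond breaks; the triple bonds C7-N8 and C3-C4 of the reactants stand as ring bonds in the products. The one group that differs is attached to the methylene carbon. In the trifluoromethoxy member that carbon is bonded to the oxygen of a trifluoromethoxy group, and in the trifluoromethyl member to the carbon of a trifluoromethyl group. C3 is an atom of the new bond C7-C3; the methylene carbon stands next to it, and the changed group sits one atom further off. Each product is a pyrazole that keeps the changed group on the methylene carbon at C3: `FC(F)(F)OCc1cn(-c2ccccc2)nc1Cl` from the trifluoromethoxy member and `FC(F)(F)Cc1cn(-c2ccccc2)nc1Cl` from the trifluoromethyl member.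

For either member a barrier is the height above the separated molecules; the geometries come from B3LYP-D3(BJ)/def2-SVP for both levels; electronic energy and the gas phase apply to every barrier here; a gap is called only where it is larger than 1.0 kcal/mol. The trifluoromethoxy member comes to a barrier of 5.3 kcal/mol at M06-2X/def2-TZVP, the trifluoromethyl member to one of 6.5 kcal/mol; the gap is 1.2 kcal/mol, and the lower barrier is the trifluoromethoxy member's. At ωB97M-V/def2-TZVP the barrier is 3.5 kcal/mol for the trifluoromethoxy member and 4.8 kcal/mol for the trifluoromethyl member, a gap of 1.3 kcal/mol with the trifluoromethoxy member as the lower. The trifluoromethoxy member's barrier moves by -1.8 kcal/mol from M06-2X/def2-TZVP to ωB97M-V/def2-TZVP, the trifluoromethyl member's by -1.7 kcal/mol; the trifluoromethyl member's barrier less the trifluoromethoxy member's makes a gap of +1.2 kcal/mol before the change and of +1.3 kcal/mol after, a move of 0.1 kcal/mol. Over 97 counted pairs, made of 120 reactions of this class, by size, the median move is 1.6 kcal/mol for a barrier and 0.2 kcal/mol for a gap, and eight gaps of ten move by 0.6 kcal/mol or less; the order that is called at M06-2X/def2-TZVP, in 60 pairs, stands at ωB97M-V/def2-TZVP in 56, is turned round in none and is too close to call in 4; this pair is one of those counted. As for a further pair of this class, the gap at ωB97M-V/def2-TZVP is usually found within 0.6 kcal/mol of the gap at M06-2X/def2-TZVP; a barrier by itself moves by 1.6 kcal/mol in the median, at least twice as far as a gap (0.2 kcal/mol); these numbers are on the change of level alone, not on how true either level is. This pair's own move of the gap, 0.1 kcal/mol, lies within the 0.6 kcal/mol that covers eight cases of ten; and the order stands: the lower barrier is the trifluoromethoxy member's at M06-2X/def2-TZVP and at ωB97M-V/def2-TZVP.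

How often such an estimate holds was counted on some computed cases of the class; for further cases it may hold less often.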